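In `C/[N+:1]([O-:2])=[CH:6]/C1CC1.C[C:3](C(F)F)=[CH2:8]>>C[N:1]1[O:2][C@@:3](C)(C(F)F)[CH2:8][C@@H:6]1C1CC1`, two bonds have to be made: C6-C8 and O2-C3. Nothing drawn breaks outright; C6-N1 drops to a single bond, and C8-C3 drops to a single bond. On the left, N1 bears the formal positive charge, a methyl group and O2, which bears the formal negative charge, while C6 carries the cyclopropyl group. In the alkene, C3 carries a methyl group and the difluoromethyl group, and C8 is the methylene end. So C6 meets the methylene end, O2 meets the substituted carbon, and a ring of five atoms closes through N1, O2, C3, C8 and C6. The step drawn here, read from left to right, is a 1,3-dipolar cycloaddition of a nitrone to an alkene.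

The saddle point and the minima on both sides were optimised at B3LYP-D3(BJ)/def2-SVP, and every other level discussed here is a single point on those geometries. At the saddle point the reacting atoms form a ring of five atoms, and the shape is exo. Endo and exo go by the alkene's methyl group here, and not by its difluoromethyl group. How high does this saddle point stand? And how far does that number differ from level to level, with the structures left as they are?

For the energies, unless something else is named, barriers are counted from the separated molecules and given in electronic energy, in the gas phase, at B3LYP-D3(BJ)/def2-SVP. Begin with ωB97X-D/def2-SVP, whose basis set is that of the geometry. With B3LYP-D3(BJ)/def2-SVP as the reference, ωB97X-D/def2-SVP//B3LYP-D3(BJ)/def2-SVP gives a barrier, counted from the separated molecules, that is 2.1 kcal/mol higher, in electronic energy in the gas phase. Next comes ωB97X-D/6-311+G(d,p), with a different basis set. With B3LYP-D3(BJ)/def2-SVP as the reference, ωB97X-D/6-311+G(d,p)//B3LYP-D3(BJ)/def2-SVP gives a barrier, counted from the separated molecules, that is 6.7 kcal/mol higher, in electronic energy in the gas phase.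

What, then, are the barriers themselves? The calculation puts the step at a barrier that comes to 5.0 kcal/mol in electronic energy above the separated molecules at B3LYP-D3(BJ)/def2-SVP in the gas phase. The single point with a different functional and the basis set of the geometry yields a barrier that comes to 3.9 kcal/mol in electronic energy above the separated molecules at PBE0-D3(BJ)/def2-SVP//B3LYP-D3(BJ)/def2-SVP in the gas phase. The two remaining single points follow in the order of the shifts above. The first of them has a barrier that comes to 7.1 kcal/mol in electronic energy above the separated molecules at ωB97X-D/def2-SVP//B3LYP-D3(BJ)/def2-SVP in the gas phase. The second has a barrier that comes to 11.7 kcal/mol in electronic energy above the separated molecules at ωB97X-D/6-311+G(d,p)//B3LYP-D3(BJ)/def2-SVP in the gas phase.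

Now the other end of the path, where `CN1O[C@@](C)(C(F)F)C[C@@H]1C1CC1` stands against the two reactants. How does the energy of the whole step read at each level? The geometry's own level assigns it a reaction energy of -33.1 kcal/mol in electronic energy between the separate, relaxed molecules of the two sides at B3LYP-D3(BJ)/def2-SVP in the gas phase. The single points, in the same order, begin with a reaction energy of -40.1 kcal/mol in electronic energy between the separate, relaxed molecules of the two sides at PBE0-D3(BJ)/def2-SVP//B3LYP-D3(BJ)/def2-SVP in the gas phase. Then comes a reaction energy of -40.5 kcal/mol in electronic energy between the separate, relaxed molecules of the two sides at ωB97X-D/def2-SVP//B3LYP-D3(BJ)/def2-SVP in the gas phase. The step closes with a reaction energy of -34.3 kcal/mol in electronic energy between the separate, relaxed molecules of the two sides at ωB97X-D/6-311+G(d,p)//B3LYP-D3(BJ)/def2-SVP in the gas phase.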